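`C/[N:6]=[CH:4]/[C:8](C)=[CH:1]/O`

Four atoms carry every change in this step: C1, C8, C4 and N6, and at the saddle point they form a ring of four. What has to be known about them can be read from the drawn structures. The reactant `C/[N:6]=[CH:4]/[C:8](C)=[CH:1]/O` is an open chain. N6 bears a methyl group and is double-bonded to C4. C4 is joined by a single bond to C8, which bears a methyl group of its own. C8 is double-bonded to C1, the carbon with the hydroxyl group. In the product `C[N:6]1[CH:4]=[C:8](C)[CH:1]1O` the two ends of that chain are joined.

Which bonds have to change for that? C1-N6 forms, and it is the only new bond. C8-C1 drops to a single bond. C8-C4 rises to a double bond. C4-N6 drops to a single bond. No bond breaks; the hydroxyl group stays on C1 and both methyl groups stay where they were.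

A barrier quoted for such a closure is a barrier at some level, so the sceptic's question comes ahead of any number: where were the structures found, and from which point is the height counted? For all that comes next, the level is B3LYP-D3(BJ)/def2-SVP in the gas phase and the energies are given in electronic energy, unless something else is named; a barrier is counted from the minimum at the reactant end of the path. The saddle point and the minima on both sides of it were optimised at that level alone, and every other level is a single point on those structures.

How high, then, is the saddle point of the C1-N6 closure when these same structures are handed to each level in turn? Taking the levels by name, keeping the structures of the saddle point and of the minima on both sides as B3LYP-D3(BJ)/def2-SVP gave them, the barrier in electronic energy above the minimum at the reactant end of the path in the gas phase is 37.9 kcal/mol at B3LYP-D3(BJ)/def2-SVP, 38.0 kcal/mol at B3LYP/def2-SVP and 39.1 kcal/mol at M06-2X/def2-TZVP.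

What lies on the other side of the saddle point? At the geometry's own level the closure has a reaction energy of 19.4 kcal/mol in electronic energy between the minima at the two ends of the path at B3LYP-D3(BJ)/def2-SVP in the gas phase. The single point that leaves out the dispersion term yields a reaction energy of 19.5 kcal/mol in electronic energy between the minima at the two ends of the path at B3LYP/def2-SVP//B3LYP-D3(BJ)/def2-SVP in the gas phase. The remaining level returns a reaction energy of 16.2 kcal/mol in electronic energy between the minima at the two ends of the path at M06-2X/def2-TZVP//B3LYP-D3(BJ)/def2-SVP in the gas phase.

Now the shifts of the barrier against the geometry's own level, in the same order. What does the dispersion term contribute? The calculation finds that at B3LYP-D3(BJ)/def2-SVP, in electronic energy, the D3(BJ) dispersion term moves the barrier, counted from the minimum at the reactant end of the path, by 0.1 kcal/mol, which counts as about the same. And what does the change to the other level do? Here going from B3LYP-D3(BJ)/def2-SVP to M06-2X/def2-TZVP//B3LYP-D3(BJ)/def2-SVP, in electronic energy in the gas phase, raises the barrier, counted from the minimum at the reactant end of the path, by 1.2 kcal/mol.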